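The question is which bonds the step `C[c:1]1nc[cH:6][n:9][n:4]1.CC[C:3]#[CH:2]>>CC[c:3]1[c:1](C)nc[cH:6][cH:2]1.[N:9]#[N:4]` makes and breaks, and where this step stands in its class. On the left, C1 of the six-membered ring carries a methyl group and is bonded to N4 and to an unlabelled ring nitrogen, while C6 carries a hydrogen and is bonded to N9. N4 and N9 are bonded to each other. In the alkyne, C3 carries an ethyl group and C2 carries a hydrogen. The step drawn here, read from left to right, is a Diels-Alder reaction of a triazine or pyridazine with an alkyne in which dinitrogen leaves in the same kinetic step. From the saddle point the path followed at this level leads down to the aromatic ring and dinitrogen and passes the bicyclic adduct's geometry without stopping at a minimum. The left side consists of a triazine, with three nitrogens in its ring, and a terminal alkyne of four carbons. The right side consists of a pyridine with an ethyl and a methyl group, and dinitrogen. Two bonds form: C1-C3 and C6-C2. Two bonds break: C1-N4 and N9-C6. N4 and N9 leave the ring as the dinitrogen molecule, and N4-N9 is its triple bond. C3-C2, the triple bond of the alkyne, is a ring bond of the pyridine. The new ring has six atoms: C1, C3, C2, C6, the unlabelled carbon and the unlabelled nitrogen. In it, the methyl-bearing C1 and the ethyl-bearing C3 are neighbours. Reaction energies are differences between the separate, relaxed molecules of the two sides; one set of geometries, optimised at B3LYP-D3(BJ)/def2-SVP, serves both levels; the energies are electronic, in the gas phase. This step's reaction energy is -96.5 kcal/mol at M06-2X/def2-TZVP and -97.6 kcal/mol at ωB97M-V/def2-TZVP; that is a shift of -1.1 kcal/mol. In this class, with 156 steps counted, the same change of level shifts the reaction energy by -1.3 kcal/mol in the median, by -2.0 kcal/mol to -0.8 kcal/mol in eight of ten; this step, one of those counted, lies inside that span. For a further step of this class, the reaction energy at ωB97M-V/def2-TZVP is estimated as the one at M06-2X/def2-TZVP less 1.3 kcal/mol, usually to within 0.7 kcal/mol, that span's farthest reach from its median; that margin is on the change of level alone. Applied to this step, the rule turns -96.5 kcal/mol into -97.8 kcal/mol (less 1.3 kcal/mol); the value computed at ωB97M-V/def2-TZVP is -97.6 kcal/mol; the difference, 0.2 kcal/mol, is inside the margin.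

How often such an estimate holds was counted on some computed cases of the class; for further cases it may hold less often.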